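Let us put the step on the board, open chain on the left and ring on the right: `c1coc(/[C:2](=[CH:6]/[CH:5]=[CH2:4])[CH:1]=[CH2:8])c1>>c1coc([C:2]2=[CH:1][CH2:8][CH2:4][CH:5]=[CH:6]2)c1`. The forecaster thought of the two ends of the chain coming toward each other. As drawn, from left to right, this step is a 6 pi electrocyclic ring closure.

We read the labels together before anything else. C2 carries the furan ring and is double-bonded to C6. From C6 the chain runs through C5 to the methylene end C4, and from C2 it runs through C1 to the methylene end C8. The new bond C4-C8 forms. C5-C6 rises to a double bond, and C2-C1 rises to a double bond. C4-C5 drops to a single bond, C6-C2 drops to a single bond, and C1-C8 drops to a single bond. The product has a new six-membered ring of carbons, with the furan ring still attached.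

We retrace the forecaster's reasoning now, before we look at any result. The forecaster reasoned that the new bond would stay long at the saddle point, since the bonding would be spread over all six carbons. It expected the two ends to be still distant from their final single-bond separation. It judged the saddle point to lie roughly midway in geometry, and it called the transition state central.

For the height of the climb, the forecaster reasoned from the barrier of the parent chain with no furan ring. The forecaster argued that the furan ring sat on an internal carbon and not on C4 or C8, and it expected no large change from the parent. The forecaster assumed that the unsubstituted ends would add no extra cost. It expected the chain to pay for bending until the ends could meet. It argued that the furan ring should push the barrier up a little by stabilizing the reactant; it expected conjugation of that ring with the double bonds of the product to compensate in part. It concluded that the barrier should land close to the parent value.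

What does the path look like between its two ends? The path has a single stage. We begin with the bond that forms, whose final value comes out as C4-C8 measuring 1.53 Å at the product end of the path. The structure at the top of the path has C4-C8 measuring 2.25 Å at the transition state. The forecast of 2.15 Å for C4-C8 turned out 0.10 Å too short, which counts as a hit.

Lengths of one bond tell us about one bond, and we want all of the changing bonds on the board. Bond orders are Wiberg bond orders in the IAO basis and charges are IAO charges, at B3LYP-D3(BJ)/def2-SVP. The forming bond shows a bond order of 0.42 for C4-C8 at the transition state, and C4-C8 has covered 40% of the way to its product bond order. The three bonds drawn double in the open chain show a bond order of 1.46 for C4-C5, a bond order of 1.35 for C6-C2 and a bond order of 1.49 for C1-C8. The two bonds drawn single in the open chain show a bond order of 1.46 for C5-C6 and a bond order of 1.35 for C2-C1. Where on the path does that place the saddle point? The blind forecast that the transition state would be central does not hold: the transition state is early.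

What do the two ends carry in charge? They start with a charge of -0.29 e on C4 at the reactant end of the path and a charge of -0.29 e on C8. Next come a charge of -0.27 e on C4 at the transition state and a charge of -0.26 e on C8.

Now we turn to the energies. The level is ωB97M-V/def2-TZVP//B3LYP-D3(BJ)/def2-SVP in the gas phase, the energies are given in electronic energy and a barrier is counted from the minimum at the reactant end of the path, unless something else is named. For the whole closure the calculation gives a reaction energy of -22.6 kcal/mol in electronic energy between the minima at the two ends of the path at ωB97M-V/def2-TZVP//B3LYP-D3(BJ)/def2-SVP in the gas phase. Does a surrounding continuum touch the climb? Going from the gas phase to the SMD (solvation model based on density) continuum model of toluene at B3LYP-D3(BJ)/def2-SVP, in electronic energy, moves the barrier, counted from the reactant at its lowest located minimum, by 0.7 kcal/mol: the two values count as about the same. Next, going from the gas phase to the SMD (solvation model based on density) continuum model of acetonitrile at B3LYP-D3(BJ)/def2-SVP, in electronic energy, moves the barrier, counted from the reactant at its lowest located minimum, by 0.6 kcal/mol: the two values count as about the same.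

That leaves the height of the climb itself. Level after level on the same structures (the saddle point and the minima on both sides, from B3LYP-D3(BJ)/def2-SVP), the barrier in electronic energy above the minimum at the reactant end of the path in the gas phase reads 23.2 kcal/mol at B3LYP-D3(BJ)/def2-SVP, 25.6 kcal/mol at M06-2X/6-311+G(d,p), 21.8 kcal/mol at PBE0-D3(BJ)/def2-SVP, 22.3 kcal/mol at PBE0-D3(BJ)/def2-TZVP and 26.0 kcal/mol at ωB97M-V/def2-TZVP. The blind forecast of 31.0 kcal/mol for the barrier in electronic energy above the minimum at the reactant end of the path at ωB97M-V/def2-TZVP//B3LYP-D3(BJ)/def2-SVP in the gas phase turned out 5.0 kcal/mol too high.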